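From the labels of `C[C:6]1=[C:3](C(F)(F)F)[CH2:2][N:8]=[N:9][CH2:7]1>>C[C:6]([C:3](C(F)(F)F)=[CH2:2])=[CH2:7].[N:8]#[N:9]`, the bonds to be broken are C2-N8 and C7-N9, and no bond has to be made between atoms that start apart. As drawn, from left to right, this step is a retro-Diels-Alder loss of dinitrogen from a 3,6-dihydropyridazine to a diene. The reactant `C[C:6]1=[C:3](C(F)(F)F)[CH2:2][N:8]=[N:9][CH2:7]1` is a six-membered ring running C2, N8, N9, C7, C6, C3, with double bonds at N8-N9 and C3-C6. C2 and C7 are methylene carbons, each bonded to one ring nitrogen and carrying two hydrogens. C3, the neighbour of C2, bears the trifluoromethyl group, and C6, the neighbour of C7, bears the methyl group. Among the remaining bonds, C2-C3 and C6-C7 each rise to a double bond, C3-C6 drops to a single bond and N8-N9 rises to a triple bond. The four carbons C2, C3, C6 and C7 form the chain of the diene `[CH2:7]=[C:6](C)[C:3](=[CH2:2])C(F)(F)F`, with C2 and C7 as its terminal carbons, and N8 and N9 leave as dinitrogen, `N#N`. Each barrier stands above the reactant at its lowest located minimum; a solvent model enters by single points alone, on the geometries optimised in the gas phase; the barriers told here are electronic energies, all at B3LYP-D3(BJ)/def2-SVP. In the gas phase this step's barrier is 10.7 kcal/mol; in a conductor-like polarizable continuum model of toluene it is 11.9 kcal/mol; the shift with the change of medium is +1.2 kcal/mol. Taking the 345 counted steps of the class together, a median shift of +1.0 kcal/mol is found, and a span of +0.5 kcal/mol to +1.2 kcal/mol for eight of ten; this step, itself counted, lies at the upper edge of that span. Turning to a further step of this class, the estimate of the barrier in the conductor-like model of toluene is the value in the gas phase plus 1.0 kcal/mol; that estimate has a margin of 0.5 kcal/mol, the farthest that the span runs from its median; that margin is on the change of medium alone. Carried out on this step, the rule gives 10.7 kcal/mol plus 1.0 kcal/mol, that is 11.7 kcal/mol; the barrier computed in the conductor-like model of toluene is 11.9 kcal/mol; the gap, 0.2 kcal/mol, lies inside the margin; without the 1.0 kcal/mol of the rule the gap is 1.2 kcal/mol.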